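`CC[C:4]#[N+:8][CH2-:2].CS/[CH:7]=[CH:6]/C`

Start with the drawing. C2 is a methylene end that carries the formal minus charge, and it is bonded to N8, which carries the formal plus charge. N8 is triply bonded to C4, and C4 carries the ethyl group. On the other partner, C6 and C7 share the double bond, with the methylthio group on C7 and the methyl group on C6.

The whole step as drawn: `CC[C:4]#[N+:8][CH2-:2].CS/[CH:7]=[CH:6]/C>>CC[C:4]1=[N:8][CH2:2][C@H:7](SC)[C@H:6]1C`.

The step drawn here, read from left to right, is a 1,3-dipolar cycloaddition of a nitrile ylide to an alkene.

Which bonds must form? C4-C6 forms and C2-C7 forms, and the product is a five-membered ring.

What could one say before any calculation? The forecaster reasoned that this linear and charge-separated dipole would be high in energy and very reactive. It reasoned that the methylene end would be strongly nucleophilic. The forecaster judged the alkene electron rich through donation from the methylthio group and a little from the methyl group. It expected a poor match with a nucleophilic dipole, and it expected that mismatch to push the barrier up. The forecaster expected the reaction to release energy because two pi bonds would become two sigma bonds. It reasoned that the high-energy dipole would be consumed and that a stable ring would result.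

How high is the step, then? The level is ωB97M-V/def2-TZVP//B3LYP-D3(BJ)/def2-SVP in the gas phase, the energies are given in electronic energy and a barrier is counted from the separated molecules, unless something else is named.

The calculation gives a barrier that comes to 9.4 kcal/mol in electronic energy above the separated molecules at ωB97M-V/def2-TZVP//B3LYP-D3(BJ)/def2-SVP in the gas phase.

The blind forecast of 11.0 kcal/mol for the barrier in electronic energy above the separated molecules at ωB97M-V/def2-TZVP//B3LYP-D3(BJ)/def2-SVP in the gas phase came out 1.6 kcal/mol too high, which counts as a hit.

Next, the same saddle point in other kinds of energy, one at a time. Zero-point energy is the energy of vibration that every molecule keeps in its lowest vibrational state.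

With that term included, the saddle point shows a barrier that comes to 10.4 kcal/mol in electronic energy with zero-point energy above the separated molecules at ωB97M-V/def2-TZVP//B3LYP-D3(BJ)/def2-SVP in the gas phase.

Enthalpy comes next, with a barrier that comes to 10.0 kcal/mol in enthalpy above the separated molecules at ωB97M-V/def2-TZVP//B3LYP-D3(BJ)/def2-SVP in the gas phase.

Free energy is the next kind to try: the barrier, counted from the separated molecules, rises by 12.6 kcal/mol when free energy (harmonic, 1 atm) takes the place of electronic energy at B3LYP-D3(BJ)/def2-SVP in the gas phase.

On the single-point energies, that same kind appears as a barrier that comes to 22.0 kcal/mol in free energy (harmonic, 1 atm) above the separated molecules at ωB97M-V/def2-TZVP//B3LYP-D3(BJ)/def2-SVP in the gas phase.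

Treating the low modes differently brings a barrier that comes to 23.2 kcal/mol in free energy (low modes after Grimme, 1 atm) above the separated molecules at ωB97M-V/def2-TZVP//B3LYP-D3(BJ)/def2-SVP in the gas phase.

Then the standard state. The harmonic treatment has a barrier that comes to 20.1 kcal/mol in free energy (harmonic, 1 M) above the separated molecules at ωB97M-V/def2-TZVP//B3LYP-D3(BJ)/def2-SVP in the gas phase.

The low-mode treatment has a barrier that comes to 21.4 kcal/mol in free energy (low modes after Grimme, 1 M) above the separated molecules at ωB97M-V/def2-TZVP//B3LYP-D3(BJ)/def2-SVP in the gas phase.

Last, where the step leads.

The path shows a -71.7 kcal/mol reaction energy in electronic energy between the minima at the two ends of the path at ωB97M-V/def2-TZVP//B3LYP-D3(BJ)/def2-SVP in the gas phase.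

Its geometry level shows a -62.9 kcal/mol reaction energy in electronic energy between the minima at the two ends of the path at B3LYP-D3(BJ)/def2-SVP in the gas phase.

The two sides have a -76.5 kcal/mol reaction energy in electronic energy between the separate, relaxed molecules of the two sides at ωB97M-V/def2-TZVP//B3LYP-D3(BJ)/def2-SVP in the gas phase.

The blind forecast of -56.0 kcal/mol for the reaction energy in electronic energy between the separate, relaxed molecules of the two sides at ωB97M-V/def2-TZVP//B3LYP-D3(BJ)/def2-SVP in the gas phase came out 20.5 kcal/mol too high.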